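Look at the two molecules before anything else. In `CC(=O)[C:5](C)=[N+:9]=[N-:6]` the carbon C5 carries a methyl group and an acetyl group, and it is joined to N9, which bears the formal positive charge; N6, the terminal nitrogen, bears the formal negative one. In `N#C[C:4]#[CH:8]` the carbon C4 carries a cyano group, while C8 carries only a hydrogen.

What has to happen to reach `CC(=O)[C@@:5]1(C)[N:9]=[N:6][C:4](C#N)=[CH:8]1`? Two new bonds: C5-C8 forms, and N6-C4 forms. The triple bond C8-C4 drops to a double bond, and C5-N9 drops to a single bond. As drawn, the product is a ring of five members, in which C5 keeps its methyl and acetyl groups and C4 keeps its cyano group. At the saddle point the reacting atoms form a ring of five atoms, and the carbonyl of the acetyl group is s-trans to the reacting double bond C5-N9.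

Now you need an energy, and an energy always belongs to a convention. Here, the level is B3LYP-D3(BJ)/def2-SVP in the gas phase and the energies are given in electronic energy, unless something else is named; a barrier is counted from the separated molecules. The saddle point and the minima on both sides were optimised at that level; every other level is a single point on those geometries.

How high is the climb at the geometry's own level? The calculation finds a barrier in electronic energy above the separated molecules at B3LYP-D3(BJ)/def2-SVP in the gas phase that comes to 9.7 kcal/mol. And across the whole step? You get a reaction energy in electronic energy between the separate, relaxed molecules of the two sides at B3LYP-D3(BJ)/def2-SVP in the gas phase that comes to -43.5 kcal/mol.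

What does the number become at the other levels? Keep the name and change the basis set as your opening move, and the result is a barrier in electronic energy above the separated molecules at B3LYP-D3(BJ)/def2-TZVP//B3LYP-D3(BJ)/def2-SVP in the gas phase that comes to 12.2 kcal/mol. As for the shift, set against B3LYP-D3(BJ)/def2-SVP, B3LYP-D3(BJ)/def2-TZVP//B3LYP-D3(BJ)/def2-SVP raises the barrier, counted from the separated molecules, by 2.5 kcal/mol, both in electronic energy in the gas phase.

Next on your list is a level with another name, which yields a barrier in electronic energy above the separated molecules at PBE0-D3(BJ)/def2-TZVP//B3LYP-D3(BJ)/def2-SVP in the gas phase that comes to 10.3 kcal/mol. Here set against B3LYP-D3(BJ)/def2-SVP, PBE0-D3(BJ)/def2-TZVP//B3LYP-D3(BJ)/def2-SVP moves the barrier, counted from the separated molecules, by 0.6 kcal/mol, which counts as about the same, both in electronic energy in the gas phase.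

Which comes next? One for which the computed value is a barrier in electronic energy above the separated molecules at M06-2X/def2-TZVP//B3LYP-D3(BJ)/def2-SVP in the gas phase that comes to 14.2 kcal/mol. Put beside the starting value, set against B3LYP-D3(BJ)/def2-SVP, M06-2X/def2-TZVP//B3LYP-D3(BJ)/def2-SVP raises the barrier, counted from the separated molecules, by 4.4 kcal/mol, both in electronic energy in the gas phase.

One level remains, and for it you have a barrier in electronic energy above the separated molecules at ωB97M-V/def2-TZVP//B3LYP-D3(BJ)/def2-SVP in the gas phase that comes to 12.6 kcal/mol. For this one, set against B3LYP-D3(BJ)/def2-SVP, ωB97M-V/def2-TZVP//B3LYP-D3(BJ)/def2-SVP raises the barrier, counted from the separated molecules, by 2.9 kcal/mol, both in electronic energy in the gas phase.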